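`[BH3-:7][NH3+:4].COC[C:3](c1ccncc1)=[O:6]`

On boron B7 of `[BH3-:7][NH3+:4]` sits the hydrogen H7, and on the neighbouring nitrogen N4 sits the hydrogen H4. As drawn, boron carries the formal negative charge and nitrogen the formal positive one. The carbonyl carbon C3 of `COC[C:3](=[O:6])c1ccncc1` is double-bonded to O6 and carries a methoxymethyl group and a pyridyl ring. The reaction as drawn is `[BH3-:7][NH3+:4].COC[C:3](c1ccncc1)=[O:6]>>[BH2:7][NH2:4].COC[C@@H:3](c1ccncc1)[OH:6]`.

The step drawn here, read from left to right, is a transfer of two hydrogens from an amine borane to a carbonyl group.

What does the drawing ask of these atoms? Two bonds break and two form. B7-H7 breaks and H7-C3 forms. H4-N4 breaks and H4-O6 forms. C3-O6 drops to a single bond.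

What might one expect of the energies? The forecaster reasoned that the pyridyl ring would make C3 more electrophilic and ease the arrival of H7. The forecaster thought the ether oxygen would help that attack as well. The barrier should then lie below that of a simple dialkyl ketone. The reaction should run clearly downhill. The forecaster judged that the lost aryl conjugation and the new oxygen-hydrogen bond would roughly offset each other, and that the new boron-nitrogen pi bond would add stabilization.

How high is the barrier? For the numbers, what follows is electronic energy at ωB97M-V/def2-TZVP on geometries from B3LYP-D3(BJ)/def2-SVP in the gas phase wherever nothing else is named, with each barrier counted from the separated molecules. The calculation finds a barrier in electronic energy above the separated molecules at ωB97M-V/def2-TZVP//B3LYP-D3(BJ)/def2-SVP in the gas phase that comes to 5.4 kcal/mol. The blind forecast of 21.0 kcal/mol for the barrier in electronic energy above the separated molecules at ωB97M-V/def2-TZVP//B3LYP-D3(BJ)/def2-SVP in the gas phase came out 15.6 kcal/mol too high.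

Which kind of energy is being quoted? Zero-point energy is the vibrational energy that a molecule keeps even at absolute zero. Next comes a barrier in electronic energy with zero-point energy above the separated molecules at ωB97M-V/def2-TZVP//B3LYP-D3(BJ)/def2-SVP in the gas phase that comes to 4.4 kcal/mol. Enthalpy brings a barrier in enthalpy above the separated molecules at ωB97M-V/def2-TZVP//B3LYP-D3(BJ)/def2-SVP in the gas phase that comes to 3.5 kcal/mol. The step then has a barrier in free energy (harmonic, 1 atm) above the separated molecules at ωB97M-V/def2-TZVP//B3LYP-D3(BJ)/def2-SVP in the gas phase that comes to 15.1 kcal/mol. Grimme's treatment of the low modes yields a barrier in free energy (low modes after Grimme, 1 atm) above the separated molecules at ωB97M-V/def2-TZVP//B3LYP-D3(BJ)/def2-SVP in the gas phase that comes to 16.0 kcal/mol. With the change of standard state, the harmonic treatment gives a barrier in free energy (harmonic, 1 M) above the separated molecules at ωB97M-V/def2-TZVP//B3LYP-D3(BJ)/def2-SVP in the gas phase that comes to 13.2 kcal/mol. The same change, with the low modes after Grimme, gives a barrier in free energy (low modes after Grimme, 1 M) above the separated molecules at ωB97M-V/def2-TZVP//B3LYP-D3(BJ)/def2-SVP in the gas phase that comes to 14.1 kcal/mol.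

From where is the barrier counted? A second zero is the complex of the two partners, the minimum at the reactant end of the path. From that minimum the step has a barrier in electronic energy above the complex of the two partners at ωB97M-V/def2-TZVP//B3LYP-D3(BJ)/def2-SVP in the gas phase that comes to 15.3 kcal/mol. The same zero gives a barrier in free energy (low modes after Grimme, 1 M) above the complex of the two partners at ωB97M-V/def2-TZVP//B3LYP-D3(BJ)/def2-SVP in the gas phase that comes to 14.4 kcal/mol. Counted from the complex of the two partners the barrier in electronic energy at B3LYP-D3(BJ)/def2-SVP in the gas phase is 12.9 kcal/mol higher than counted from the separated molecules. The depth of the complex is no sharp number here: in a double-zeta basis close partners borrow each other's basis functions, and that lowers both the complex and the transition state by a few kcal/mol against the separated molecules.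

Where does the step lead? The path has a reaction energy in electronic energy between the minima at the two ends of the path at ωB97M-V/def2-TZVP//B3LYP-D3(BJ)/def2-SVP in the gas phase that comes to -17.1 kcal/mol. The same path shows a reaction energy in electronic energy between the minima at the two ends of the path at B3LYP-D3(BJ)/def2-SVP in the gas phase that comes to -13.7 kcal/mol. The two sides have a reaction energy in electronic energy between the separate, relaxed molecules of the two sides at ωB97M-V/def2-TZVP//B3LYP-D3(BJ)/def2-SVP in the gas phase that comes to -24.8 kcal/mol. The blind forecast of -14.0 kcal/mol for the reaction energy in electronic energy between the separate, relaxed molecules of the two sides at ωB97M-V/def2-TZVP//B3LYP-D3(BJ)/def2-SVP in the gas phase came out 10.8 kcal/mol too high.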